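`CCC(=O)C[C:2](CC(=O)CC)=[O+:8][O-:1]`

Which bonds have to be made and broken among C2, O8 and O1? You read that from the step as drawn: `CCC(=O)C[C:2](CC(=O)CC)=[O+:8][O-:1]>>CCC(=O)C[C:2]1(CC(=O)CC)[O:8][O:1]1`. The step drawn here, read from left to right, is a closure of a carbonyl oxide to a dioxirane.

What do you have on the reactant side? It is one neutral molecule, a carbonyl oxide, and its reacting end is a chain of three atoms: C2 is double-bonded to O8, and O8 is single-bonded to the terminal O1. Where are the formal charges? O8 bears the plus and O1 bears the minus. What is new on the product side? C2-O1 forms, joining the terminal oxygen to the carbon. What happens to C2-O8? It drops to a single bond. Is any bond lost outright? None is, as drawn. The product is again one neutral molecule, a dioxirane, with a three-membered ring of one carbon and two oxygens, and none of its atoms carries a formal charge. Now count the bonded neighbours of C2: you find three on the reactant side and four on the product side. What sits at C2 beyond the oxygen? Two identical chains, each a methylene group leading to a ketone carbonyl that ends in an ethyl group. C2 carries no hydrogen.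

The geometries, the harmonic frequencies and the energies all come from one level, B3LYP-D3(BJ)/def2-SVP in the gas phase; each reaction energy is the difference between the reactant and the product, each at its lowest located minimum: what the product side has, less what the reactant side has; the class is one in which one molecule becomes another; each species counts as an ideal gas at 1 atm, 298.15 K; what is called the entropy term is minus the temperature times the change of entropy: plus where entropy is lost, minus where it is gained. The correction of this step is +1.4 kcal/mol: its reaction energy is -18.7 kcal/mol in electronic energy and -17.3 kcal/mol in free energy. +1.2 kcal/mol is the entropy term by itself: with the count of molecules unchanged, translation carries over and rotation nearly so; beside the entropy term stands +0.2 kcal/mol of zero-point energy and thermal enthalpy. For the 17,607 computed steps of whatever class in which one molecule becomes another, the largest with 26 non-hydrogen atoms, the median correction is +0.1 kcal/mol, four in five from -1.6 kcal/mol to +3.1 kcal/mol; so the rule by the count of molecules reads, for a step of no known class: its electronic reaction energy unchanged, with 3.0 kcal/mol as the margin. Taken by itself, this class has 32 counted steps with a median correction of +1.1 kcal/mol, and +0.3 kcal/mol to +1.6 kcal/mol holds four in five; this step lies inside that range. With the class known, add 1.1 kcal/mol to a further step's electronic reaction energy to get the one in free energy, with a margin of 0.8 kcal/mol, and at least four in five of the counted corrections lie that near the median; the margins told here describe the correction's spread, not the reaction energy's accuracy; this class's margin exceeds half of its median correction (0.8 kcal/mol against 1.1 kcal/mol): four in five counted steps are corrected the same way, by anything from +0.3 kcal/mol to +1.6 kcal/mol, so the class's rule gives the sign rather than the amount. On this step the rule by the count of molecules adds nothing: -18.7 kcal/mol against -17.3 kcal/mol computed, 1.4 kcal/mol apart, inside the count's margin of 3.0 kcal/mol. By the class's median, -18.7 kcal/mol plus 1.1 kcal/mol, the estimate for this step is -17.6 kcal/mol: a gap of 0.3 kcal/mol to the computed -17.3 kcal/mol, inside the class's margin of 0.8 kcal/mol; the nearer estimate is the class's.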